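What happens at the reacting atoms of this step, and how high is its barrier? Start with the groups on those atoms, in the reaction as drawn: `[BH3-:8][NH3+:4].Clc1ccc([C:3](C2CC2)=[O:6])cc1>>[BH2:8][NH2:4].Clc1ccc([C@@H:3](C2CC2)[OH:6])cc1`. As drawn, from left to right, this step is a transfer of two hydrogens from an amine borane to a carbonyl group. In the ketone, the carbonyl carbon C3 carries O6, a cyclopropyl ring and a phenyl ring with chlorine para to C3. O6 has no other partner. In ammonia borane, B8 holds three hydrogens, among them H8, and carries a formal negative charge; N4 holds three hydrogens, among them H4, and carries a formal positive charge. H8 passes from B8 to C3: B8-H8 breaks and H8-C3 forms. H4 passes from N4 to O6: H4-N4 breaks and H4-O6 forms. C3-O6 drops to a single bond. In the alcohol, C3 bears four different groups and is a stereocentre, drawn in one configuration. The other product is aminoborane, in which B8 and N4 each hold two hydrogens and carry no formal charge. The zero of every barrier is the separated molecules; one level serves throughout, B3LYP-D3(BJ)/def2-SVP, and the energies are electronic; no structure was relaxed in a solvent model: each such model acts on the gas-phase geometries as they are. This step's barrier is 3.4 kcal/mol in the gas phase and 13.1 kcal/mol in a conductor-like polarizable continuum model of acetonitrile; the shift with the change of medium is +9.7 kcal/mol. In the class as counted, 62 steps, the barrier shifts by a median of +9.6 kcal/mol, in eight of ten steps by +8.3 kcal/mol to +10.7 kcal/mol; this step is one of the counted; it lies within that span. When a further step of the class is taken up, add 9.6 kcal/mol to the value in the gas phase, and the result estimates that step's barrier in the conductor-like model of acetonitrile; the margin on that is 1.3 kcal/mol, the span's greatest distance from the median; such a margin leaves the continuum model's own error aside. This step's barrier by the rule is 3.4 kcal/mol plus 9.6 kcal/mol, which is 13.0 kcal/mol, while the conductor-like model of acetonitrile gives 13.1 kcal/mol, a distance of 0.1 kcal/mol, inside the margin; without the 9.6 kcal/mol of the rule the gap is 9.7 kcal/mol.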